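Straight from the drawing: one carbon carries an amino group and a dimethylamino group, and the methylene next to it carries a vinyl group, in `C=[CH:8][CH2:3][C@H:6](N)[N:7](C)C>>N[CH:6]=[CH2:3].C=[CH:8][N:7](C)C`. In this step, as in every member of its class, a carbon-nitrogen bond forms, a carbon-carbon bond breaks, a carbon-nitrogen bond breaks and a carbon-carbon single bond becomes a double bond; the members are steps that start from one molecule, all from two public data sets and recomputed here. For the class it counts which bonds change and which of them share an atom, nothing else in the molecule; no member has more than 10 non-hydrogen atoms. The reactant is one open-chain molecule, and the carbon with the two nitrogens is C6, drawn as a stereocentre with one hydrogen on it. N7 is the dimethylamino nitrogen, bearing two methyl groups and C6. C3 is the methylene between C6 and C8, with two hydrogens. C8 is the inner carbon of the vinyl group: it bears one hydrogen and C3, and a double bond joins it to an unlabelled terminal methylene. Four bonds change across the step. N7-C8 forms. C3-C8 breaks, and C6-N7 breaks. C6-C3 rises to a double bond. At the saddle point C3, C6, N7 and C8 make up a ring of four atoms. One molecule gives two. In `[CH2:3]=[CH:6]N` C6 bears the amino group and one hydrogen, and its new double bond ends at C3, now a terminal methylene. In `C=[CH:8][N:7](C)C` N7 now bears C8 in place of C6, and the vinyl group stands directly on the dimethylamino nitrogen. Measured from the minimum at the reactant end of the path, the two barriers share one level, B3LYP-D3(BJ)/def2-SVP, which also gave geometries and harmonic frequencies; the gas counts as ideal, 1 atm, 298.15 K; in this class one molecule passes through the saddle point. A free energy of activation holds more than the electronic barrier: the changes in zero-point energy and thermal enthalpy, and the entropy change times minus the temperature. In free energy the barrier of this step reads 67.9 kcal/mol, in electronic energy 69.6 kcal/mol: they differ by the correction, -1.7 kcal/mol. Among 387 steps of this class the correction runs from -3.4 kcal/mol to -0.8 kcal/mol in four cases of five, with -1.9 kcal/mol as its median; the step told here lies inside that range. With 1.9 kcal/mol taken off, the electronic barrier met the barrier in free energy within 1.5 kcal/mol in at least four of five counted steps; the same serves for a further step of the class. Tried on this step: 69.6 kcal/mol with 1.9 kcal/mol taken off comes to 67.7 kcal/mol; the calculation gives 67.9 kcal/mol: 0.2 kcal/mol off, inside the margin.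

How often such an estimate holds was counted on some computed cases of the class; for further cases it may hold less often.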